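Take the step as drawn: `CC[N+:8](=[CH2:9])[O-:2].Brc1ccc([C:5]#[CH:3])cc1>>CC[N:8]1[CH2:9][CH:3]=[C:5](c2ccc(Br)cc2)[O:2]1`. What sits on the reacting atoms? N8 carries an ethyl group and the formal positive charge, O2 carries the formal negative charge, and C9 is a bare methylene end with two hydrogens. On the other partner, C3 is the terminal alkyne carbon with its one hydrogen, while C5 carries the para-bromophenyl ring. Two bonds form, C9-C3 and O2-C5, and a five-membered ring closes through N8, C9, C3, C5 and O2. The step drawn here, read from left to right, is a 1,3-dipolar cycloaddition of a nitrone to an alkyne.

How high should the climb be? The forecaster reasoned that a nitrone with nothing on its carbon would be a fairly reactive partner. It thought that the alkyne would be activated only modestly by its ring. And what about the energy released? The forecaster reasoned that two pi bonds would give way to two single bonds, and that this should release energy. It expected part of the gain to go back, since the aryl ring would lose its conjugation with the alkyne. The new ring double bond should restore some of that conjugation.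

Now for the calculation. Before any figure, one convention: the setting, unless another is named: electronic energy, ωB97M-V/def2-TZVP//B3LYP-D3(BJ)/def2-SVP, the gas phase, with a barrier measured from the separated molecules. How high is the saddle point in that setting? The calculation finds a 12.5 kcal/mol barrier above the separated molecules, in electronic energy at ωB97M-V/def2-TZVP//B3LYP-D3(BJ)/def2-SVP in the gas phase. The blind forecast of 14.0 kcal/mol for the barrier in electronic energy above the separated molecules at ωB97M-V/def2-TZVP//B3LYP-D3(BJ)/def2-SVP in the gas phase proved 1.5 kcal/mol too high, which counts as a hit.

That is one number for one saddle point, and you can quote others, all correct. Start adding terms to the bare electronic energy. With zero-point energy you get a 13.4 kcal/mol barrier above the separated molecules, in electronic energy with zero-point energy at ωB97M-V/def2-TZVP//B3LYP-D3(BJ)/def2-SVP in the gas phase. What is an enthalpy of activation? It is the heat that the climb to the saddle point takes up at constant pressure. Here that gives a 13.1 kcal/mol barrier above the separated molecules, in enthalpy at ωB97M-V/def2-TZVP//B3LYP-D3(BJ)/def2-SVP in the gas phase. Next comes free energy, and with it a 25.1 kcal/mol barrier above the separated molecules, in free energy (harmonic, 1 atm) at ωB97M-V/def2-TZVP//B3LYP-D3(BJ)/def2-SVP in the gas phase. Change the standard state and the figure becomes a 23.2 kcal/mol barrier above the separated molecules, in free energy (harmonic, 1 M) at ωB97M-V/def2-TZVP//B3LYP-D3(BJ)/def2-SVP in the gas phase. Now change the treatment of the low modes, and you have a 26.4 kcal/mol barrier above the separated molecules, in free energy (low modes after Grimme, 1 atm) at ωB97M-V/def2-TZVP//B3LYP-D3(BJ)/def2-SVP in the gas phase. With the other standard state as well, you arrive at a 24.5 kcal/mol barrier above the separated molecules, in free energy (low modes after Grimme, 1 M) at ωB97M-V/def2-TZVP//B3LYP-D3(BJ)/def2-SVP in the gas phase.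

From where do you count? So far every figure started at the separated molecules. The complex of the two partners is the minimum at the reactant end of the path, a starting point of its own. Taken from it, the calculation has an 18.0 kcal/mol barrier above the complex of the two partners, in electronic energy at ωB97M-V/def2-TZVP//B3LYP-D3(BJ)/def2-SVP in the gas phase. In enthalpy the count is a 17.2 kcal/mol barrier above the complex of the two partners, in enthalpy at ωB97M-V/def2-TZVP//B3LYP-D3(BJ)/def2-SVP in the gas phase. In free energy you find a 20.8 kcal/mol barrier above the complex of the two partners, in free energy (harmonic, 1 atm) at ωB97M-V/def2-TZVP//B3LYP-D3(BJ)/def2-SVP in the gas phase. With the low modes after Grimme you have a 19.7 kcal/mol barrier above the complex of the two partners, in free energy (low modes after Grimme, 1 atm) at ωB97M-V/def2-TZVP//B3LYP-D3(BJ)/def2-SVP in the gas phase.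

Where does the step lead? The step has a reaction energy that comes to -50.9 kcal/mol between the separate, relaxed molecules of the two sides, in electronic energy at ωB97M-V/def2-TZVP//B3LYP-D3(BJ)/def2-SVP in the gas phase. The blind forecast of -31.0 kcal/mol for the reaction energy in electronic energy between the separate, relaxed molecules of the two sides at ωB97M-V/def2-TZVP//B3LYP-D3(BJ)/def2-SVP in the gas phase proved 19.9 kcal/mol too high. The path has a reaction energy that comes to -45.4 kcal/mol between the minima at the two ends of the path, in electronic energy at ωB97M-V/def2-TZVP//B3LYP-D3(BJ)/def2-SVP in the gas phase. It also has a reaction energy that comes to -43.1 kcal/mol between the minima at the two ends of the path, in electronic energy at B3LYP-D3(BJ)/def2-SVP in the gas phase.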